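`C[CH:3](C)[S:7][S@@:4](c1ccccc1Cl)=[O:2]>>C[C:3](C)=[S:7].Clc1ccccc1[S:4][OH:2]`

`COc1cccc([S@@:4](=[O:2])[S:7][CH:3](C)C)c1>>COc1cccc([S:4][OH:2])c1.C[C:3](C)=[S:7]`

Read from left to right, both reactions drawn here are of one class: each is a syn elimination of a thiosulfinate over five centres, giving a thiocarbonyl compound and a sulfenic acid.

The 2-chlorophenyl member and the 3-methoxyphenyl member share one reacting core. In each, S4 carries the doubly bonded oxygen O2, an aryl ring and the sulfur S7. S7 is bonded in turn to C3, the central carbon of an isopropyl group, and C3 bears the hydrogen H3 beside its two methyl groups. The same five atoms react in both members: H3, C3, S7, S4 and O2. The H3-O2 bond forms and the H3-C3 bond breaks, and the S7-S4 bond breaks in the same step. C3-S7 rises to a double bond, and S4-O2 drops to a single bond. The one group that is changed is the aryl ring on S4, an atom at which a bond breaks. In the 2-chlorophenyl member, the chlorine stands on the ring carbon next to the one bonded to S4. In the 3-methoxyphenyl member, the methoxy group stands on a ring carbon separated by one ring carbon from the one bonded to S4. The chlorine and the methoxy group lie outside the five reacting atoms. Both members give thioacetone as the thiocarbonyl compound; each gives a sulfenic acid that keeps its own aryl ring on S4 and has the former H3 on O2.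

The barriers are given in electronic energy, in the gas phase; the energies at both levels rest on the geometries optimised at B3LYP-D3(BJ)/def2-SVP; which barrier is the lower is said only for gaps over 1.0 kcal/mol; a barrier means, for both members, the height above the reactant at its lowest located minimum. At B3LYP-D3(BJ)/def2-SVP the barrier is 16.4 kcal/mol for the 2-chlorophenyl member and 18.1 kcal/mol for the 3-methoxyphenyl member: the 2-chlorophenyl member has the lower barrier, by 1.7 kcal/mol. At ωB97M-V/def2-TZVP one finds a barrier of 28.3 kcal/mol for the 2-chlorophenyl member and of 30.5 kcal/mol for the 3-methoxyphenyl member: the 2-chlorophenyl member has the lower barrier, by 2.2 kcal/mol. With the change of level the 2-chlorophenyl member's barrier moves by +11.9 kcal/mol and the 3-methoxyphenyl member's by +12.4 kcal/mol: the gap (the 3-methoxyphenyl member's barrier less the 2-chlorophenyl member's) goes from +1.7 kcal/mol to +2.2 kcal/mol and so moves by 0.5 kcal/mol. Over 87 counted pairs, made of 71 reactions of this class, 11.2 kcal/mol is the median size of a barrier's move and 0.7 kcal/mol that of a gap's; eight of ten gaps move by 1.3 kcal/mol or less; of the 39 pairs with a called gap at B3LYP-D3(BJ)/def2-SVP the order is the same at ωB97M-V/def2-TZVP for 30, the other way round for 1 and too close to call for 8; the class's count takes in this pair too. When a further pair of the class is taken up, the gap at ωB97M-V/def2-TZVP is usually found within 1.3 kcal/mol of the gap at B3LYP-D3(BJ)/def2-SVP; the barriers themselves move at least twice as far: 11.2 kcal/mol in the median against 0.7 kcal/mol; the 1.3 kcal/mol comes from the spread of the gaps' moves and says nothing of the error of either level. This pair's own move of the gap, 0.5 kcal/mol, lies within the 1.3 kcal/mol that covers eight cases of ten; and the order stands: the lower barrier is the 2-chlorophenyl member's at B3LYP-D3(BJ)/def2-SVP and at ωB97M-V/def2-TZVP.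

How often such an estimate holds was counted on some computed cases of the class; for further cases it may hold less often.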